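The forecaster thought at once of carbon monoxide slipping in between two carbons as a carbon-nitrogen single bond breaks. Let us put the structures on the board before we retell that reasoning. We have `[C-:2]#[O+:7]` on one side and `[H]/N=[C:6](/C)[NH:3][CH:9]=[CH2:5]` beside it, and the product is the single molecule `[H]/N=[C:6](/C)[C:2](=[O:7])[CH2:5]/[CH:9]=[N:3]/[H]`. Reading off the drawings, C2-C6 forms, C5-C2 forms, and C6-N3 breaks. The reacting atoms C2, C6, N3, C9 and C5 make a ring of five atoms at the transition state.

Now the reasoning from the structures alone. The forecaster reasoned that C5 would be a nucleophilic carbon reaching toward C2. It reasoned that the lone pair on C2 would attack C6, and that C6-N3 would loosen with its electron pair going back to N3. The forecaster thought that the methyl group and the imine nitrogen on C6 would steady the positive character developing there. The forecaster judged carbon monoxide a poor partner, and it argued that two new bonds would have to be made while a carbon-nitrogen bond is given up. The forecaster expected the climb to be costly on those grounds. It expected C6-N3 to be stretched but still holding at the transition state, and it expected C2-C6 to be partly made. The forecaster held that bond making and bond breaking would be of like extent, and it concluded that the transition state would be central.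

We turn to the geometry of the saddle point. The calculation gives C2-C6 at 1.88 Å and C5-C2 at 1.95 Å and C6-N3 at 1.56 Å at the transition state. To ask how much bonding stands behind these distances we need a definition: by bond order is meant the Wiberg bond order in the IAO basis, by charge the IAO charge, at B3LYP-D3(BJ)/def2-SVP on the data set's geometries. With that in hand, the calculation gives a C2-C6 bond order of 0.52 at the transition state, a C5-C2 bond order of 0.49 and a C6-N3 bond order of 0.80. On the two new bonds to C2: the bond order of C2-C6 at the transition state, 0.52, and that of C5-C2, 0.49, are about the same. On how far each bond has come: C2-C6 has made 55% of its change in bond order at the transition state, C5-C2 has made 51% of its change in bond order, and C6-N3 has made 27% of its change in bond order. Bond making thus runs ahead of bond breaking, whereas the forecaster had expected them to be of like extent. On the pair that shares C6: C2-C6 is further along than C6-N3 at the transition state. The average is the next thing to write down: on average the three forming and breaking bonds stand at 45% of their change in bond order at the transition state. Beside it the calculation gives a synchronicity of 0.81 at the transition state.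

Next we want the energies, and we fix the convention on the board: the level is B3LYP-D3/TZVP in the gas phase and the energies are given in electronic energy, unless something else is named; a barrier is counted from the separate reactants, each as the data set optimised it on its own. The energies are the RGD1 data set's own, at B3LYP-D3/TZVP; the set assigned the saddle point to this reaction with a trained classifier and reports no path followed from it at a DFT level; bond orders and charges are ours, at B3LYP-D3(BJ)/def2-SVP on the data set's geometries. For the climb the calculation gives a 53.1 kcal/mol barrier in electronic energy at B3LYP-D3/TZVP in the gas phase (above the separate reactants, each as the data set optimised it on its own). Between the two sides it gives a reaction energy of 3.4 kcal/mol in electronic energy at B3LYP-D3/TZVP in the gas phase (between the molecules of the two sides, each as the data set optimised it on its own). For the way back it gives a reverse barrier of 49.7 kcal/mol in electronic energy at B3LYP-D3/TZVP in the gas phase (above the product as the data set optimised it on its own).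

Now we go through the guesses one at a time. On the bond from C2 to the amidine carbon: the blind forecast of 2.00 Å for C2-C6 at the transition state came out 0.12 Å too long, which counts as a hit. On the carbon-nitrogen bond that is given up: the forecast of 1.90 Å for C6-N3 came out 0.34 Å too long. On the position of the saddle point: the blind forecast that the transition state would be central holds: the saddle point is central. On the height: the blind forecast of 35.0 kcal/mol for the barrier in electronic energy at B3LYP-D3/TZVP in the gas phase (above the separate reactants, each as the data set optimised it on its own) came out 18.1 kcal/mol too low.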